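How far does the barrier of a step like this one move between two kinds of calculation, and what do I allow for on the next step of its kind?

Look at the reaction as drawn, `N[C:6](=O)[O:8]/[CH:4]=[CH:9]/O>>N[C:6](=O)[C@@H:9](O)[CH:4]=[O:8]`: C6 carries an amino group and a carbonyl oxygen, O8 links C6 to C4, and C9 carries a hydroxyl group. A class here gathers steps in which the same bonds change; in this step a carbon-carbon bond forms, a carbon-oxygen bond breaks, a carbon-oxygen single bond becomes a double bond and a carbon-carbon double bond becomes a single bond; its fellow members are steps that start from one molecule, from a public data set, recomputed here. In the steps of one class the same bonds change and the same ones share an atom; the members have at most 10 non-hydrogen atoms.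

The reactant is a carbamate whose oxygen O8 stands on one end of a carbon-carbon double bond, and the hydroxyl group stands on the other end, so each alkene carbon bears one oxygen. The carbamoyl group, made up of C6 with its amino group and carbonyl oxygen, passes from O8 to C9. The C6-C9 bond forms and the C6-O8 bond breaks. C4-O8 rises to a double bond and C4-C9 drops to a single bond. At the saddle point the reacting atoms C6, O8, C4 and C9 form a ring of four atoms. The product is an amide with a new carbon-carbon bond: C9 now bears the amide carbon C6 and is a stereocentre as drawn, and C4 with O8 is an aldehyde group.

Both barriers are electronic energies in the gas phase, counted from the minimum at the reactant end of the path, on geometries from B3LYP-D3(BJ)/def2-SVP. 66.2 kcal/mol at B3LYP-D3(BJ)/def2-SVP, 68.6 kcal/mol at ωB97M-V/def2-TZVP: this step's barrier moves by +2.4 kcal/mol between the two. Eight of ten of the 82 steps of its class computed alike show a move between -0.2 kcal/mol and +2.8 kcal/mol, with a median of +1.4 kcal/mol: this step lies inside that span. The class moves by +1.4 kcal/mol in the median, by less than its allowance; on a single step the median may help or not; for a next step computed alike expect the barrier at ωB97M-V/def2-TZVP within 1.6 kcal/mol of its barrier at B3LYP-D3(BJ)/def2-SVP plus the class's median: the sum lay that near in eight of ten or more of the steps counted. Taken as it is, this step's barrier at B3LYP-D3(BJ)/def2-SVP misses the one at ωB97M-V/def2-TZVP by 2.4 kcal/mol; once the median is added the distance is 1.0 kcal/mol (the sum: 67.6 kcal/mol): within the allowance. The 82 steps counted include this step.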